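Across `Fc1ccc([N:8]=[N+:6]=[N-:4])cc1.C[C:3](C)=[CH:2][N+](=O)[O-]>>C[C:3]1(C)[N:8](c2ccc(F)cc2)[N:6]=[N:4][C@H:2]1[N+](=O)[O-]`, two bonds have to be made, N8-C3 and N4-C2, and C3-C2 drops to a single bond, as does N8-N6. No bond is drawn as breaking outright. N8 is the azide nitrogen that carries the fluorophenyl ring, and it ends up on C3, the carbon with the two methyl groups. N4 is the terminal nitrogen of the azide, and it ends up on C2, the carbon that carries the nitro group and one hydrogen. The product `C[C:3]1(C)[C@H:2]([N+](=O)[O-])[N:4]=[N:6][N:8]1c1ccc(F)cc1` holds a five-membered ring made of C3, N8, N6, N4 and C2. The step drawn here, read from left to right, is a 1,3-dipolar cycloaddition of an azide to an alkene.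

The saddle point of this step and the minima on both sides were optimised at B3LYP-D3(BJ)/def2-SVP in the gas phase. Every other level named below is a single point on those geometries. How high is the barrier of this step? And how far does that number differ when the energies of the same structures are taken at another level? Unless the sentence names something else, read every energy as electronic energy at B3LYP-D3(BJ)/def2-SVP in the gas phase and every barrier as measured from the separated molecules.

The shifts come ahead of the barriers themselves, one level after another, beginning with the level whose name stands closest to that of the geometry's own level. Set against B3LYP-D3(BJ)/def2-SVP, B3LYP/6-31G(d)//B3LYP-D3(BJ)/def2-SVP raises the barrier, counted from the separated molecules, by 8.9 kcal/mol; both barriers are in electronic energy in the gas phase. Next in line is a level that differs in name on both counts, functional and basis set. Set against B3LYP-D3(BJ)/def2-SVP, PBE0-D3(BJ)/def2-TZVP//B3LYP-D3(BJ)/def2-SVP raises the barrier, counted from the separated molecules, by 3.6 kcal/mol; both barriers are in electronic energy in the gas phase. The last level keeps the basis set of the geometry's own level and carries another functional. Set against B3LYP-D3(BJ)/def2-SVP, ωB97X-D/def2-SVP//B3LYP-D3(BJ)/def2-SVP raises the barrier, counted from the separated molecules, by 3.6 kcal/mol; both barriers are in electronic energy in the gas phase.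

What, then, are the barriers themselves? The reference value is a 13.0 kcal/mol barrier at B3LYP-D3(BJ)/def2-SVP in the gas phase, in electronic energy, above the separated molecules. In the same order of levels, the first single point gives a 21.9 kcal/mol barrier at B3LYP/6-31G(d)//B3LYP-D3(BJ)/def2-SVP in the gas phase, in electronic energy, above the separated molecules. The second single point comes to a 16.6 kcal/mol barrier at PBE0-D3(BJ)/def2-TZVP//B3LYP-D3(BJ)/def2-SVP in the gas phase, in electronic energy, above the separated molecules. The third single point returns a 16.6 kcal/mol barrier at ωB97X-D/def2-SVP//B3LYP-D3(BJ)/def2-SVP in the gas phase, in electronic energy, above the separated molecules.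

The same four levels can also be asked about the two ends of the step: how does the product stand against the two starting molecules? For the geometry's own level, the calculation arrives at a -22.3 kcal/mol reaction energy at B3LYP-D3(BJ)/def2-SVP in the gas phase, in electronic energy, between the separate, relaxed molecules of the two sides. The first single point yields a -13.3 kcal/mol reaction energy at B3LYP/6-31G(d)//B3LYP-D3(BJ)/def2-SVP in the gas phase, in electronic energy, between the separate, relaxed molecules of the two sides. The second comes to a -24.4 kcal/mol reaction energy at PBE0-D3(BJ)/def2-TZVP//B3LYP-D3(BJ)/def2-SVP in the gas phase, in electronic energy, between the separate, relaxed molecules of the two sides. The third single point stands at a -29.6 kcal/mol reaction energy at ωB97X-D/def2-SVP//B3LYP-D3(BJ)/def2-SVP in the gas phase, in electronic energy, between the separate, relaxed molecules of the two sides.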